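Picture what the forecaster had on the desk. It had the two drawn structures, the list of bonds that change, the method and the medium. It had no number from any calculation. You are in the same position for the next few minutes, so look at the drawing with me.

The reactant is `CC1O[C:7](C)(C)[C:4]1(O)[OH:1]`, a ring of four atoms, one of them an oxygen. C4 is a ring carbon that carries two hydroxyl groups, and one of those is O1 with H1 on it. Its ring neighbour C7 carries two methyl groups and is bonded to the ring oxygen. The product is `CC(O[CH:7](C)C)[C:4](O)=[O:1]`, an open chain with a carboxylic acid group at C4. What has to change between the two drawings? C7-C4 breaks, O1-H1 breaks and C7-H1 forms. C4-O1 rises to a double bond. The four atoms O1, H1, C7 and C4 make up the reacting ring at the saddle point.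

How did the forecaster argue from there? The forecaster reasoned that a hydrogen shift inside so small a ring, coupled to the cleavage of a carbon-carbon single bond, should cost a great deal. It reasoned that opening the small ring should give some of that cost back. The forecaster thought that the second hydroxyl group on C4 would stabilise the carbonyl group as it develops. It thought that C7, with its ether oxygen next door, could tolerate whatever character the cleavage puts on it. The forecaster expected a product well below the reactant in energy. From this mix it guessed a barrier that would be high without being extreme. For the geometry, the forecaster pictured a clearly stretched carbon-carbon bond and a moderately lengthened bond from oxygen to hydrogen. Weighing the energy release against the tight four-atom arrangement, the forecaster judged that the transition state would be central.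

Now the calculation, geometry before energy. The saddle point shows lengths of 1.52 Å for C7-H1 and 1.25 Å for O1-H1 and 2.01 Å for C7-C4 at the transition state. To go beyond distances you need one definition: bond orders are Wiberg bond orders in the IAO basis and charges are IAO charges, at B3LYP-D3(BJ)/def2-SVP on the data set's geometries. On how much each bond has changed: O1-H1 has made 61% of its change in bond order at the transition state, and C7-C4 has made 58% of its change in bond order. The new bond to carbon is the third one to ask about: C7-H1 has made 25% of its change in bond order. Averaged over the set, the three forming and breaking bonds have made 48% of their change in bond order on average.

And the energies? A convention comes before them: unless something else is named, an energy here is an electronic energy at B3LYP-D3/TZVP in the gas phase, and a barrier is counted from the reactant as the data set optimised it on its own. The energies are the RGD1 data set's own, at B3LYP-D3/TZVP; the set assigned the saddle point to this reaction with a trained classifier and reports no path followed from it at a DFT level; bond orders and charges are ours, at B3LYP-D3(BJ)/def2-SVP on the data set's geometries. For the forward step the calculation gives a barrier of 67.4 kcal/mol in electronic energy at B3LYP-D3/TZVP in the gas phase (above the reactant as the data set optimised it on its own). Between the two sides it gives a -23.3 kcal/mol reaction energy in electronic energy at B3LYP-D3/TZVP in the gas phase (between the molecules of the two sides, each as the data set optimised it on its own). For the way back it gives a reverse barrier of 90.7 kcal/mol in electronic energy at B3LYP-D3/TZVP in the gas phase (above the product as the data set optimised it on its own).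

That leaves the verdicts, item by item. On the oxygen-hydrogen distance: the blind forecast of 1.30 Å for O1-H1 at the transition state came out 0.05 Å too long, which counts as a hit. On the carbon-carbon distance: the forecast of 2.15 Å for C7-C4 came out 0.14 Å too long, which counts as a hit. On the position of the saddle point: the blind forecast that the transition state would be central holds: this is a central transition state. On the height of the barrier: the blind forecast of 47.0 kcal/mol for the barrier in electronic energy at B3LYP-D3/TZVP in the gas phase (above the reactant as the data set optimised it on its own) came out 20.4 kcal/mol too low.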